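`CO[c:3]1o[cH:1][cH:6][cH:2]1.Clc1cccc(C[CH:7]=[O:8])c1`

A methoxy group sits on C3 of the furan ring in `CO[c:3]1o[cH:1][cH:6][cH:2]1`, right next to the ring oxygen, and C1, on the other side of that oxygen, carries a hydrogen. In `Clc1cccc(C[CH:7]=[O:8])c1` the carbonyl carbon C7 carries a hydrogen and a methylene group that leads to a chlorine-bearing benzene ring, and O8 is the carbonyl oxygen. The step as drawn is `CO[c:3]1o[cH:1][cH:6][cH:2]1.Clc1cccc(C[CH:7]=[O:8])c1>>CO[C@:3]12O[C@H:1]([CH:6]=[CH:2]1)[O:8][C@H:7]2Cc1cccc(Cl)c1`. As drawn, from left to right, this step is a hetero-Diels-Alder reaction of a diene with a heterodienophile. Two bonds form, C3-C7 and C1-O8. C7-O8 drops to a single bond, C3-C2 and C6-C1 drop to single bonds, and C2-C6 rises to a double bond.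

The saddle point and the minima on both sides were optimised at B3LYP-D3(BJ)/def2-SVP in gas phase, and each other level named below is a single point on those geometries. At the saddle point the reacting atoms form a ring of six atoms, and the transition state is exo. How high is the barrier to this step? How far does that number differ from one level to the next, and what becomes of the reaction energy? Unless something else is named, barriers are counted from the separated molecules and given in electronic energy, in the gas phase, at B3LYP-D3(BJ)/def2-SVP.

The shifts come first, level by level, each taken from the level of the geometry. In electronic energy in the gas phase, the change from B3LYP-D3(BJ)/def2-SVP to B3LYP/6-31G(d)//B3LYP-D3(BJ)/def2-SVP raises the barrier, counted from the separated molecules, by 9.3 kcal/mol. The dispersion term is one part of the geometry's own level, and it can be counted alone. At B3LYP-D3(BJ)/def2-SVP, in electronic energy, the D3(BJ) dispersion term lowers the barrier, counted from the separated molecules, by 10.3 kcal/mol. Two further levels come next, each with a functional and a basis set of its own. In electronic energy in the gas phase, the change from B3LYP-D3(BJ)/def2-SVP to M06-2X/def2-TZVP//B3LYP-D3(BJ)/def2-SVP raises the barrier, counted from the separated molecules, by 5.6 kcal/mol. For the remaining level, in electronic energy in the gas phase, the change from B3LYP-D3(BJ)/def2-SVP to ωB97X-D/6-311+G(d,p)//B3LYP-D3(BJ)/def2-SVP raises the barrier, counted from the separated molecules, by 4.7 kcal/mol.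

The barriers themselves now stand in the same order of levels. Level after level on the same structures (the saddle point and the minima on both sides, from B3LYP-D3(BJ)/def2-SVP), the barrier in electronic energy above the separated molecules in the gas phase reads 19.6 kcal/mol at B3LYP-D3(BJ)/def2-SVP, 28.9 kcal/mol at B3LYP/6-31G(d), 29.9 kcal/mol at B3LYP/def2-SVP, 25.2 kcal/mol at M06-2X/def2-TZVP and 24.3 kcal/mol at ωB97X-D/6-311+G(d,p).

Now the balance between the two sides of the step, in that order once again. For the level of the geometry, the calculation gives a reaction energy of -0.1 kcal/mol at B3LYP-D3(BJ)/def2-SVP in the gas phase, in electronic energy, between the separate, relaxed molecules of the two sides. Next comes a reaction energy of 8.1 kcal/mol at B3LYP/6-31G(d)//B3LYP-D3(BJ)/def2-SVP in the gas phase, in electronic energy, between the separate, relaxed molecules of the two sides, and then a reaction energy of 9.9 kcal/mol at B3LYP/def2-SVP//B3LYP-D3(BJ)/def2-SVP in the gas phase, in electronic energy, between the separate, relaxed molecules of the two sides. The remaining two levels yield a reaction energy of -0.8 kcal/mol at M06-2X/def2-TZVP//B3LYP-D3(BJ)/def2-SVP in the gas phase, in electronic energy, between the separate, relaxed molecules of the two sides and a reaction energy of -0.6 kcal/mol at ωB97X-D/6-311+G(d,p)//B3LYP-D3(BJ)/def2-SVP in the gas phase, in electronic energy, between the separate, relaxed molecules of the two sides.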